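A: The bonds to make and to break are all in this step: `Brc1ccc(-c2cn[c:7]([N:8]=[N+:2]=[N-:6])[n:3]c2)cc1>>Brc1ccc(-c2cn[c:7]3[n:8][n:2][n:6][n:3]3c2)cc1`. N3-N6 forms, and that is the one new bond.

B: And what breaks?

A: Nothing breaks outright. C7-N8 gains double-bond character, N8-N2 drops in bond order, and N2-N6 is a double bond in the azide and a bond of the new ring in the product.

B: What does the azide chain hold, as drawn?

A: N8 is bonded to C7, N2 is the central atom with the formal plus charge, and N6 is the terminal atom with the formal minus charge.

B: And where is N3?

A: N3 is a ring nitrogen of the pyrimidine, bonded to C7. The other ring nitrogen is also bonded to C7, so C7 stands between the two.

B: Does it matter which of the two closes?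

A: Each is bonded to C7 and to a ring carbon, and those two ring carbons flank the carbon with the bromophenyl group. Either ring nitrogen gives the same drawn product, and the labels call the one that closes N3.

B: What does the new ring contain?

A: The product has a five-membered ring of C7, N8, N2, N6 and N3: one carbon and four nitrogens. This tetrazole ring is fused to the pyrimidine, and the two rings share C7 and N3.

B: What becomes of the formal charges and the bromophenyl group?

A: The product as drawn carries no formal charge. The bromophenyl group stands on the ring carbon across from C7, and its bonds stay as they are. The step is a ring closure within one molecule, so reactant and product are isomers.

B: How high is the barrier to closing N3-N6?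

A: Energies are electronic, at B3LYP-D3(BJ)/def2-SVP; the barrier is counted from the minimum at the reactant end of the path; each number in a solvent rests on single points at the gas-phase geometries and is set against the gas phase; 0.5 kcal/mol or less counts as about the same. The calculation gives this ring closure a barrier of 25.0 kcal/mol in the gas phase.

B: In the conductor-like model acetonitrile lowers the barrier by 2.1 kcal/mol and toluene lowers it by 1.1 kcal/mol.

A: In SMD acetonitrile lowers the barrier by 3.1 kcal/mol and toluene lowers it by 1.7 kcal/mol.

B: The two continuum models part most for acetonitrile: SMD gives a barrier 1.0 kcal/mol lower than the conductor-like model.

A: Charges are IAO charges. The labelled atoms as drawn are C7, the ring carbon bearing the azide, N3, the ring nitrogen bonded to it, and N8, N2 and N6 of the azide chain; at them N3-N6 forms, C7-N8 gains double-bond character, N8-N2 drops in bond order and N2-N6 becomes a bond of the new ring. At the transition state the labelled atoms bear 0.39 e less charge, signs aside, than at the reactant end of the path. Take 100 steps computed alike whose labelled atoms bear over 0.10 e less charge, signs aside, at the transition state: acetonitrile in the conductor-like model lowers the barrier in 31 of them, leaves it about the same in 35 and raises it in 34; this step is among the 31 with the lower barrier; in SMD acetonitrile lowers this step's barrier.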